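Question: for the step `CC(=O)O[C:2]1=[CH:5][CH:6]=[CH:3][C@:8]1(C)[CH:9]=O>>CC(=O)O[C:2]1=[C:8](C)[C@@H:3]([CH:9]=O)[CH:6]=[CH:5]1`, how high is the barrier, and how do the bonds to C9 change along the path?

The drawn reactant has a five-membered carbon ring. C8 is the one saturated carbon of that ring, and it bears a methyl group and the formyl carbon C9. One ring neighbour of C8 is C2, which carries the acetoxy group; the other is C3, which carries a hydrogen. C2 is doubly bonded to C5, C3 is doubly bonded to C6, and a single bond joins C5 and C6. In the drawn product C3 holds the formyl group and a hydrogen, while C8 keeps its methyl group and has become an alkene carbon. C9-C8 breaks and C9-C3 forms. C8-C2 rises to a double bond, and so does C6-C5. C3-C6 drops to a single bond, and so does C5-C2. As drawn, from left to right, this step is a [1,5]-sigmatropic shift of an acyl group around a cyclopentadiene ring.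

From the structures one would expect the formyl carbon C9 to bridge C8 and C3 in one pericyclic event. The forecaster reasoned that C9-C8 and C9-C3 should change together because both bonds go to the same atom within that single event. It expected one stage through one transition state, with no intermediate and no shoulder. The forecaster judged the transition state central since the two bonds to C9 should be of similar strength and the shift should be nearly thermoneutral in kind. The carbonyl of the migrating group could interact with the ring pi system, and that should ease the shift. The forecaster expected the methyl and formyl groups on C8 to lower the barrier a little.

For the numbers along the path, energies are given in electronic energy at B3LYP-D3(BJ)/def2-SVP in the gas phase, unless something else is named, and a barrier is counted from the minimum at the reactant end of the path. Likewise, bond orders are Wiberg bond orders in the IAO basis. The atoms to watch are C9, C3 and C8: 24% into the stretch of the path in which the bonds change, the electronic energy at B3LYP-D3(BJ)/def2-SVP in the gas phase stands at 7.2 kcal/mol above the minimum at the reactant end of the path; C9-C3 is 2.12 Å long (bond order 0.15), C9-C8 is 1.61 Å long (0.81).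

Where does the transition state lie? The transition state lies at 45% of the stretch of the path in which the bonds change. The blind forecast that the transition state would be central holds: judged by how far the bond changes have come at the transition state, 50% on average (under 40% early, over 60% late), the transition state is central; the per cent of the stretch says where it lies on the way, which is another measure.

How do C9-C8 and C9-C3 compare along the path? The blind forecast that the two bonds would change together along the path holds: along the path C9-C8 and C9-C3 change together.

Now the shape of the path. The forecast that the path would run in one stage holds: the path runs in one stage.

How high is the barrier? The calculation gives a barrier of 15.9 kcal/mol in electronic energy above the minimum at the reactant end of the path at ωB97M-V/def2-TZVP//B3LYP-D3(BJ)/def2-SVP in the gas phase. Beside it stands a barrier of 14.6 kcal/mol in electronic energy above the minimum at the reactant end of the path at B3LYP-D3(BJ)/def2-SVP in the gas phase. The blind forecast of 22.0 kcal/mol for the barrier in electronic energy above the minimum at the reactant end of the path at B3LYP-D3(BJ)/def2-SVP in the gas phase was 7.4 kcal/mol too high.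

Beyond the transition state, at C9, C3 and C8, 74% into the stretch of the path in which the bonds change, the electronic energy at B3LYP-D3(BJ)/def2-SVP in the gas phase stands at 5.2 kcal/mol above the minimum at the reactant end of the path; C9-C3 is 1.58 Å long (bond order 0.85), C9-C8 is 2.18 Å long (0.12). At 74% of that stretch the path is not yet at its end: the energy there lies 5.7 kcal/mol above the minimum at the product end of the path. The step has a reaction energy in electronic energy between the minima at the two ends of the path at B3LYP-D3(BJ)/def2-SVP in the gas phase that comes to -0.5 kcal/mol.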